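The question is to trace the step `CC(C)(C)C[C@:4]1([Br:9])[N:1]=[N:6]1>>CC(C)(C)C[C:4][Br:9].[N:1]#[N:6]` along its path from the reactant end to the product end, and to say where its transition state lies and how high its barrier stands.

Two bonds have to break, C4-N1 and C4-N6, and as drawn no bond forms. As drawn, from left to right, this step is a loss of dinitrogen from a diazirine to a carbene. The reactant, `CC(C)(C)C[C:4]1([Br:9])[N:1]=[N:6]1`, holds a three-membered ring. C4 is the ring carbon; it carries Br9 and a methylene group, and that methylene group bears a tert-butyl group. N1 and N6 are the two ring nitrogens, joined to each other by a double bond as drawn and each joined to C4 by a single bond. C4 is bonded to both N1 and N6, so breaking C4-N1 and C4-N6 opens the ring and removes both nitrogen atoms from the carbon skeleton. As drawn, N1-N6 rises to a triple bond in `[N:1]#[N:6]`. C4 stays in `CC(C)(C)C[C:4][Br:9]`, bonded to Br9 and to the methylene group and to no other atom. The drawn bond between C4 and Br9 is single on both sides. The tert-butyl group and the methylene group look the same on both sides of the arrow. The atoms to keep in view are therefore C4, N1 and N6.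

The setting, unless another is named: electronic energy, B3LYP-D3(BJ)/def2-SVP, the gas phase; a barrier is measured from the minimum at the reactant end of the path. Bond orders are Wiberg bond orders in the IAO basis.

Look at C4-N1 and C4-N6 in the calculation: 24% into the stretch of the path in which the bonds change, the electronic energy at B3LYP-D3(BJ)/def2-SVP in the gas phase stands at 33.0 kcal/mol above the minimum at the reactant end of the path; C4-N1 is 1.68 Å long (bond order 0.76), C4-N6 is 1.95 Å long (0.65).

Where does the transition state lie? The transition state comes at 34% of the stretch of the path in which the bonds change.

How high does the transition state stand? The calculation finds a 34.8 kcal/mol barrier above the minimum at the reactant end of the path, in electronic energy at B3LYP-D3(BJ)/def2-SVP in the gas phase. Beside that stands a 34.8 kcal/mol barrier above the minimum at the reactant end of the path, in electronic energy at ωB97M-V/def2-TZVP//B3LYP-D3(BJ)/def2-SVP in the gas phase.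

How far have the two breaking bonds come at that point? At the transition state the two breaking bonds stand, on average, at 43% of their change in bond order; under 40% counts as early and over 60% as late, so it is central; the per cent of the stretch measures something else, the place on the way. Along the path the bonds change in one stage.

Then C4-N1 and C4-N6 come into view once more: 96% into the stretch of the path in which the bonds change, the electronic energy at B3LYP-D3(BJ)/def2-SVP in the gas phase stands at 18.5 kcal/mol above the minimum at the reactant end of the path; C4-N1 is 2.50 Å long (bond order 0.07), C4-N6 is 2.74 Å long (0.05). The point at 96% of that stretch is not the path's end: its energy stands 7.4 kcal/mol above the minimum at the product end of the path. For the whole step the calculation gives an 11.1 kcal/mol reaction energy between the minima at the two ends of the path, in electronic energy at B3LYP-D3(BJ)/def2-SVP in the gas phase.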